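What barrier does this step have at each of three levels of theory, all taken on the same optimised structures, and how far apart do those values lie?

The bonds change in a ring of six reacting atoms at the saddle point of the step `O=C[C:6]([CH:8]=[CH2:7])=[CH2:2].C/[N:3]=[CH:5]/c1ccncc1>>C[N:3]1[CH2:7][CH:8]=[C:6](C=O)[CH2:2][C@@H:5]1c1ccncc1`: C2, C6, C8, C7, N3 and C5. As drawn, from left to right, this step is a hetero-Diels-Alder reaction of a diene with a heterodienophile. In the diene `[CH2:7]=[CH:8][C:6](=[CH2:2])C=O`, C2 and C7 are the two methylene ends, and C6 carries the aldehyde group. In the heterodienophile `C/[N:3]=[CH:5]/c1ccncc1`, N3 carries a methyl group and C5 carries the pyridine ring. Two bonds form: C2-C5 and C7-N3. C5-N3 drops to a single bond, and so do C2-C6 and C8-C7, while C6-C8 rises to a double bond. The transition state has an endo shape.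

The saddle point and the minima on both sides were optimised at B3LYP-D3(BJ)/def2-SVP, and each other level here is a single point on those structures. What does going to M06-2X/6-311+G(d,p) do to the barrier? What does going to PBE0-D3(BJ)/def2-TZVP do? And what value does each level then give?

For the energies that answer these questions, here the level is B3LYP-D3(BJ)/def2-SVP in the gas phase, energies are told in electronic energy and a barrier is measured from the separated molecules, save where something else is named. The shifts come before the barriers. In electronic energy in the gas phase, the change from B3LYP-D3(BJ)/def2-SVP to M06-2X/6-311+G(d,p)//B3LYP-D3(BJ)/def2-SVP raises the barrier, counted from the separated molecules, by 3.3 kcal/mol. For the second single point, in electronic energy in the gas phase, the change from B3LYP-D3(BJ)/def2-SVP to PBE0-D3(BJ)/def2-TZVP//B3LYP-D3(BJ)/def2-SVP moves the barrier, counted from the separated molecules, by 0.9 kcal/mol: the two values count as about the same.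

Now the barriers themselves. With the saddle point and the minima on both sides kept as optimised at B3LYP-D3(BJ)/def2-SVP, the barrier in electronic energy above the separated molecules in the gas phase comes to 14.9 kcal/mol at B3LYP-D3(BJ)/def2-SVP, 18.2 kcal/mol at M06-2X/6-311+G(d,p) and 15.8 kcal/mol at PBE0-D3(BJ)/def2-TZVP.

What separates the two sides of the step? The optimised structures carry a reaction energy that comes to -35.4 kcal/mol in electronic energy between the separate, relaxed molecules of the two sides at B3LYP-D3(BJ)/def2-SVP in the gas phase. The next single point brings a reaction energy that comes to -37.4 kcal/mol in electronic energy between the separate, relaxed molecules of the two sides at M06-2X/6-311+G(d,p)//B3LYP-D3(BJ)/def2-SVP in the gas phase. The remaining one brings a reaction energy that comes to -40.2 kcal/mol in electronic energy between the separate, relaxed molecules of the two sides at PBE0-D3(BJ)/def2-TZVP//B3LYP-D3(BJ)/def2-SVP in the gas phase.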